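Exam question: in the step below, which bonds change between which labelled atoms, and what is new in the product? The step as drawn is `[CH:5]#[N+:8][CH2-:7].CC(=O)O[CH:2]=[C:3](C)C>>CC(=O)O[C@@H:2]1[CH2:7][N:8]=[CH:5][C:3]1(C)C`. As drawn, from left to right, this step is a 1,3-dipolar cycloaddition of a nitrile ylide to an alkene.

On the ylide `[CH:5]#[N+:8][CH2-:7]`, C5 bears a single hydrogen and is joined by a triple bond to N8. N8 stands in the middle of a chain of three heavy atoms, carries a formal positive charge and bears no group of its own. C7, bonded to N8, is a methylene end with a formal negative charge. The alkene `CC(=O)O[CH:2]=[C:3](C)C` has its double bond between C2 and C3. C2 bears one hydrogen and the acetoxy group, attached through the ester oxygen, which places that oxygen directly on a reacting carbon. C3 bears two methyl groups and no hydrogen.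

C5 and C7 are the two ends of the ylide, and C3 and C2 are the two carbons of the alkene double bond. The bond C5-C3 forms, joining the hydrogen-bearing end of the ylide to the carbon with the two methyl groups. The bond C7-C2 forms, joining the methylene end to the carbon with the acetoxy group. C3-C2 drops to a single bond.

The product `CC(=O)O[C@@H:2]1[CH2:7][N:8]=[CH:5][C:3]1(C)C` contains every atom of both molecules. It holds a five-membered ring of four carbons and one nitrogen, and it has no formal charge. The triple bond drawn at N8 appears in it as a double bond. C3 now bears two methyl groups and two ring carbons, and C2 is a stereocentre as drawn, bearing the acetoxy group and one hydrogen.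

In this class two molecules meet at the saddle point; level, geometries and harmonic frequencies: B3LYP-D3(BJ)/def2-SVP, gas phase; both barriers count from the separated molecules. Vibrations keep half a quantum each even at absolute zero: the zero-point energy; its change on the way to the saddle point goes into the barrier. A correction of +1.3 kcal/mol leads from 8.0 kcal/mol in electronic energy to 9.3 kcal/mol with zero-point energy. Over 104 counted reactions of the class: a median of +1.4 kcal/mol, +1.0 kcal/mol to +1.6 kcal/mol for four in five. Among these reactions a correction of +1.4 kcal/mol brought the electronic barrier to the one with zero-point energy, within a margin of 0.4 kcal/mol, in at least four cases in five. Here: 9.4 kcal/mol by the sum, 9.3 kcal/mol by the calculation: 0.1 kcal/mol apart, inside the margin.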